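The question is how high the barrier is, and how long the two changing bonds are at the transition state, for the step `c1(nc2ccc(nc2o1)F)-c1c[n:5]c2n(C)ccc2c1.C[CH2:3][Br:4]>>c12nc(oc2nc(cc1)F)-c1cc2c(n(C)cc2)[n+:5]([CH2:3]C)c1.[Br-:4]`.

The forecaster pictured N5 attacking C3 from the side opposite the bromine in a single displacement. It reasoned that two neutral partners would become a cation and a bromide, so that charge should separate strongly. The forecaster argued that nothing would stabilise that separation, and it expected the barrier to be raised by this. The forecaster reasoned that the neighbouring ring nitrogen with its methyl group would donate into N5 and would make it a stronger nucleophile. The fused ring system with its fluorine should withdraw electron density and should offset part of this gain. The methyl group on that neighbouring nitrogen should hinder the approach to N5. The methyl branch on C3 should add a further penalty. Bromide should be a good leaving group and should help the barrier. At the transition state C3-Br4 should be stretched far beyond its normal length. N5-C3 should be longer than in the product and should be well developed.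

Now the calculation. In the reactants N5 is a ring nitrogen with no substituent, and C3 is the methylene carbon of the bromoethane, bonded to Br4. In the product N5 bears the ethyl group and a formal positive charge, and Br4 is a bromide anion. N5-C3 forms and C3-Br4 breaks.

As drawn, the step is a substitution of halide by a pyridine-type ring nitrogen.

The source of both geometries and energies is a neural network potential named OrbMol v2.

For the energies, barriers start from the complex of both partners, as gas-phase electronic energy, where nothing else is named. The calculation yields a barrier that comes to 36.0 kcal/mol. The blind forecast of 28.0 kcal/mol for the barrier proved 8.0 kcal/mol too low. One starting conformer underlies the barrier.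

Wiberg bond orders and charges are from GFN2-xTB. The saddle point shows a bond order of 0.39 for N5-C3 in the transition structure and a bond order of 0.48 for C3-Br4.

Next, the geometry of the forming bond. The product has an N5-C3 length of 1.49 Å in the path's last minimum, and the saddle point has an N5-C3 separation of 1.92 Å at the saddle point. The forecast of 2.05 Å for N5-C3 lay 0.13 Å too long.

Then the breaking bond. The reactants have a C3-Br4 distance of 1.95 Å at the path's start, and the optimised saddle point has C3-Br4 of length 2.56 Å in the transition structure. The forecast of 2.52 Å for C3-Br4 was 0.04 Å too short. The potential imitates ωB97M-V with def2-TZVPD.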